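`C[Si](C)(C)[N:4]=[N+:8]=[N-:9].C[C:1]#[CH:2]`

One group separates the two reactions: the group on C1 of the alkyne is methyl in `C#CC` and methoxymethyl in `C#CCOC`. The azide, `C[Si](C)(C)N=[N+]=[N-]`, is the same in both. The methyl reaction, with its atoms labelled, is `C[Si](C)(C)[N:4]=[N+:8]=[N-:9].C[C:1]#[CH:2]>>C[Si](C)(C)[n:4]1[n:8][n:9][c:1](C)[cH:2]1`, and the methoxymethyl reaction is `C[Si](C)(C)[N:4]=[N+:8]=[N-:9].COC[C:1]#[CH:2]>>COC[c:1]1[n:9][n:8][n:4]([Si](C)(C)C)[cH:2]1`. Two bonds form, N4-C2 and N9-C1. The product carries a ring of five atoms, N4, N8, N9, C1 and C2, and the trimethylsilyl group stays on N4. C1 is thus an atom that gains a bond, and the varied group sits directly on it.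

What has to be known? Does a change on that atom touch the barrier at all? If it does, in which direction, and by how much? An answer needs a stated convention for its energies. What follows is electronic energy at ωB97M-V/def2-TZVP on geometries from B3LYP-D3(BJ)/def2-SVP in the gas phase wherever nothing else is named, with each barrier counted from the separated molecules. In the calculation, going from the methyl member to the methoxymethyl member lowers the barrier in electronic energy above the separated molecules at ωB97M-V/def2-TZVP//B3LYP-D3(BJ)/def2-SVP in the gas phase by 2.8 kcal/mol, from 23.2 kcal/mol to 20.4 kcal/mol.

A barrier is one number for each member, and it leaves open what happens at the reacting atoms. Those atoms are the next thing to examine, and a measure has to be fixed for them. Bond orders are Wiberg bond orders in the IAO basis, at B3LYP-D3(BJ)/def2-SVP.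

Start at C1, with N9-C1, the bond that forms on the carbon bearing the group. Has it run ahead of N4-C2 in the methyl member, or has it fallen behind? At the transition state of the methyl member, N4-C2 and N9-C1 are about equally far along, and N4-C2 at the transition state of the methyl member, 2.15 Å, and N9-C1, 2.17 Å, are about the same. The same question then goes to the structure with methoxymethyl on C1, and the computed answer is that N4-C2 and N9-C1 are about equally far along at the transition state of the methoxymethyl member. Do the two structures differ in these bonds when they are set side by side? The two members are about the same in the N4-C2 distance, the N9-C1 distance, the share of its change in bond order that N4-C2 has made and the share of its change in bond order that N9-C1 has made, all at the transition state.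

How far along the path does each structure stand? The transition state is early in both members.

Where does the step end for each member? On that question, the reaction energy in electronic energy between the separate, relaxed molecules of the two sides at ωB97M-V/def2-TZVP//B3LYP-D3(BJ)/def2-SVP in the gas phase for the methoxymethyl member, -68.9 kcal/mol, is lower than that for the methyl member, -66.4 kcal/mol.

One check remains for a careful reader: what do the barriers look like at the level used for the geometries? The barrier in electronic energy above the separated molecules at B3LYP-D3(BJ)/def2-SVP in the gas phase for the methoxymethyl member, 15.0 kcal/mol, is lower than that for the methyl member, 17.9 kcal/mol.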